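The question is how the step `CC(C)C[N:9](C)C.C[CH2:8][Cl:2]>>CC(C)C[N+:9](C)(C)[CH2:8]C.[Cl-:2]` runs along its path and how high its barrier stands. N9 carries two methyl groups and an isobutyl group. The isobutyl group reaches N9 through a methylene group, and its branch point lies one carbon away from N9. C8 is a methylene carbon that carries a methyl group and the chlorine atom Cl2. Both partners on the left are neutral as drawn, and on the right stand a cation and a chloride anion. N9-C8 forms and C8-Cl2 breaks, so N9 carries a formal positive charge on the right. The step drawn here, read from left to right, is a Menshutkin reaction (an amine with an alkyl halide).

The forecaster pictured the nitrogen lone pair entering from the back side of the carbon-chlorine bond. It reasoned that the two bonds would change together through a single trigonal-bipyramidal transition state. With no intermediate expected, the path should run in one stage. The forecaster argued that ions form from neutrals and that the transition state must carry a good fraction of the charge separation, so it expected that transition state to be late. The forecaster reasoned that the barrier would have to pay for charge separation from neutral partners, with chloride an acceptable but not excellent leaving group.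

Now to the calculation. Unless something else is named, an energy here is an electronic energy at B3LYP-D3(BJ)/ma-def2-SVP (with p functions on hydrogen) in a conductor-like polarizable continuum model of acetonitrile, and a barrier is counted from the complex of the two partners; the geometries were optimised in that medium too. The bond orders are of Wiberg's kind, in the IAO basis and the charges are IAO charges.

Take N9-C8 and C8-Cl2 on the climb: 23% into the stretch of the path in which the bonds change, the electronic energy at B3LYP-D3(BJ)/ma-def2-SVP (with p functions on hydrogen) in a conductor-like polarizable continuum model of acetonitrile stands at 8.4 kcal/mol above the complex of the two partners; N9-C8 is 2.50 Å long (bond order 0.14), C8-Cl2 is 2.16 Å long (0.67).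

Where does the transition state lie? The transition state comes at 38% of the stretch of the path in which the bonds change. The blind forecast that the transition state would be late does not hold: judged by how far the bond changes have come, the transition state is early.

How high does it stand? The calculation gives a barrier in electronic energy above the complex of the two partners at B3LYP-D3(BJ)/ma-def2-SVP (with p functions on hydrogen) in a conductor-like polarizable continuum model of acetonitrile that comes to 10.0 kcal/mol. Beside it stands a barrier in electronic energy above the complex of the two partners at ωB97M-V/def2-TZVP//B3LYP-D3(BJ)/ma-def2-SVP (with p functions on hydrogen) in a conductor-like polarizable continuum model of acetonitrile that comes to 16.7 kcal/mol. On the height, the blind forecast of 24.0 kcal/mol for the barrier in electronic energy above the complex of the two partners at B3LYP-D3(BJ)/ma-def2-SVP (with p functions on hydrogen) in a conductor-like polarizable continuum model of acetonitrile lies 14.0 kcal/mol over the calculated value.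

Return to the atoms N9, C8 and Cl2 on the far side of the saddle point: 49% into the stretch of the path in which the bonds change, the electronic energy at B3LYP-D3(BJ)/ma-def2-SVP (with p functions on hydrogen) in a conductor-like polarizable continuum model of acetonitrile stands at 9.0 kcal/mol above the complex of the two partners; N9-C8 is 2.23 Å long (bond order 0.39), C8-Cl2 is 2.42 Å long (0.36). At 49% of that stretch the path is not yet at its end: the energy there lies 36.1 kcal/mol above the minimum at the product end of the path. Over the whole path the step has a reaction energy in electronic energy between the minima at the two ends of the path at B3LYP-D3(BJ)/ma-def2-SVP (with p functions on hydrogen) in a conductor-like polarizable continuum model of acetonitrile that comes to -27.1 kcal/mol.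

As to the sequence, the blind forecast that the two bonds would change together along the path has the numbers leaning against it: the bond orders put the breaking of C8-Cl2 ahead of the forming of N9-C8, though the lead is not wide enough on every measure for a firm call. The forecast that the path would run in one stage holds: the path runs in one stage.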